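`C[Si](C)(C)c1ccc[c:3]([N:4]=[N+:7]=[N-:1])[n:2]1>>C[Si](C)(C)c1ccc[c:3]2[n:4][n:7][n:1][n:2]12`

`c1cc(-c2ccoc2)[n:2][c:3]([N:4]=[N+:7]=[N-:1])c1>>c1cc(-c2ccoc2)[n:2]2[n:1][n:7][n:4][c:3]2c1`

Taken from left to right as drawn, each of the two reactions is an azide-tetrazole ring closure.

One change separates the two drawings: the trimethylsilyl member carries a trimethylsilyl group where the 3-furyl member carries a 3-furyl group. Left-hand side, both members: a pyridine ring with ring nitrogen N2 bonded to ring carbon C3, and an azide chain of three nitrogens on C3, attached through N4 and running on to N7 and N1. N7 is drawn with a formal positive charge and N1 with a formal negative one. Right-hand side, both members: N2-N1 is a new bond, so the end of the chain is tied back to the ring nitrogen. As drawn, no bond breaks. C3-N4 gains double-bond character, and the formal charges are gone. The right-hand structure has a five-membered ring of one carbon and four nitrogens, fused to the six-membered ring. The changed group stands on the other ring carbon bonded to N2. On the left, that puts it next to N2, an atom whose bonds change, and on none of those atoms itself. On the right, its place is the same: its ring carbon is bonded to N2, which now also holds N1.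

A reaction energy is, for both members, the difference between the reactant and the product, each at its lowest located minimum, left-hand side subtracted from right-hand side; lower means more negative or less positive, and a lower member is named only where the two differ by more than 1.0 kcal/mol; neither the kind of energy nor the medium changes: each number is an electronic reaction energy in the gas phase; the structures of reactants and products were optimised once, at B3LYP-D3(BJ)/def2-SVP, and both levels use them.

Taken at B3LYP/def2-SVP, the reaction energy is -2.8 kcal/mol in the trimethylsilyl member's case and 1.4 kcal/mol in the 3-furyl member's: the trimethylsilyl member is lower in reaction energy by 4.2 kcal/mol.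

The trimethylsilyl member's reaction energy at B3LYP-D3(BJ)/def2-SVP amounts to -4.5 kcal/mol, the 3-furyl member's to 0.0 kcal/mol; the trimethylsilyl member's reaction energy is the lower of the two, by 4.5 kcal/mol.

The 3-furyl member's reaction energy less the trimethylsilyl member's equals the energy of an exchange on paper, in which the 3-furyl member's reaction runs forwards and the trimethylsilyl member's backwards.

The shifts from B3LYP/def2-SVP to B3LYP-D3(BJ)/def2-SVP are -1.7 kcal/mol (the trimethylsilyl member) and -1.4 kcal/mol (the 3-furyl member); the difference was +4.2 kcal/mol and becomes +4.5 kcal/mol: a change of 0.3 kcal/mol.

In this class, where 447 pairs of 391 reactions are counted, the median shift of a reaction energy is 0.7 kcal/mol in size, the median change of a difference 0.1 kcal/mol; eight in ten differences change by 0.1 kcal/mol or less; ranking is possible at B3LYP/def2-SVP for 166 pairs: at B3LYP-D3(BJ)/def2-SVP the ranking comes out the same in 159, opposite in none, too close to call in 7; this pair was itself counted for the class.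

If a further pair from the class is to be judged, the difference at B3LYP/def2-SVP serves as the estimate at B3LYP-D3(BJ)/def2-SVP, to within 0.1 kcal/mol eight times out of ten; in 159 of the 166 ranked pairs the lower member stays the same; for a single reaction energy the median shift is 0.7 kcal/mol: at least twice a difference's 0.1 kcal/mol; whether either level is right in itself, these counts do not say.

This pair's own difference changes by 0.3 kcal/mol between the two settings, outside the rule's 0.1 kcal/mol; the trimethylsilyl member stays the lower member, at B3LYP/def2-SVP and at B3LYP-D3(BJ)/def2-SVP.

How often such an estimate holds was counted on some computed cases of the class; for further cases it may hold less often.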